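`O=Cc1cccc([C:2]#[N+:5][S-:3])c1.Br[C:8]#[CH:1]>>O=Cc1cccc(-[c:2]2[n:5][s:3][cH:1][c:8]2Br)c1`

`COCc1cccc([C:2]#[N+:5][S-:3])c1.Br[C:8]#[CH:1]>>COCc1cccc(-[c:2]2[n:5][s:3][cH:1][c:8]2Br)c1`

One class holds both reactions shown: taken from left to right as drawn, either one is a 1,3-dipolar cycloaddition of a nitrile sulfide to an alkyne.

One group separates the two reactions: the formyl member carries a formyl group where the methoxymethyl member carries a methoxymethyl group. The left-hand side of each reaction holds two molecules. One is a benzene ring bearing that group and a nitrile sulfide unit, in which C2 is attached to the ring and triply bonded to N5, and N5 is bonded to S3; N5 has a formal positive charge and S3 a formal negative charge. The other is bromoethyne, with bromine on C8, hydrogen on C1 and a triple bond C8-C1. The right-hand side of each reaction is a single molecule without formal charges, and its new ring has five members: one nitrogen, one sulfur and three carbons. In both members the new bonds are C2-C8 and S3-C1, and these close the ring, which runs C2, N5, S3, C1, C8. Neither triple bond remains on the right-hand side: C2-N5 and C8-C1 are ring bonds there. On both sides the changed group sits further off: it is bonded to the benzene ring, meta to the ring carbon that bears C2, with one ring carbon between the two.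

Reactants and products keep the structures optimised at B3LYP-D3(BJ)/def2-SVP, at whichever level their energy is computed; for both members the reaction energy is taken between the separate, relaxed molecules of the two sides, right-hand side less left-hand side; lower means further towards the negative; at 1.0 kcal/mol or less apart, two reaction energies are too close to call; what is compared throughout is the electronic reaction energy in the gas phase.

Taken at M06-2X/def2-TZVP, the reaction energy is -84.1 kcal/mol in the formyl member's case and -83.1 kcal/mol in the methoxymethyl member's; with a difference of 1.0 kcal/mol no lower member is named.

The formyl member has a reaction energy of -91.5 kcal/mol at ωB97M-V/def2-TZVP, the methoxymethyl member one of -90.4 kcal/mol; the formyl member's reaction energy is the lower of the two, by 1.1 kcal/mol.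

On paper, the methoxymethyl member's reaction forwards and the formyl member's backwards add up to an exchange, whose energy is the methoxymethyl member's reaction energy less the formyl member's.

Putting ωB97M-V/def2-TZVP in place of M06-2X/def2-TZVP shifts the formyl member's reaction energy by -7.4 kcal/mol and the methoxymethyl member's by -7.3 kcal/mol; the difference was +1.0 kcal/mol and becomes +1.1 kcal/mol: a change of 0.1 kcal/mol.

For this class the count runs over 363 pairs, which draw on 281 reactions: signs aside, the median is 7.0 kcal/mol for a reaction energy's shift and 0.2 kcal/mol for a difference's change, and 0.6 kcal/mol bounds the change in eight pairs out of ten; a lower member can be named at M06-2X/def2-TZVP in 195 pairs: at ωB97M-V/def2-TZVP the same member is lower in 185, the other in none, and the call is too close in 10; this pair was itself counted.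

For a pair of the class that was not counted, no correction is applied: the difference at M06-2X/def2-TZVP is taken over at ωB97M-V/def2-TZVP, and eight times out of ten that misses by 0.6 kcal/mol or less; the lower member stays the lower in 185 of 195 pairs that can be ranked; for a single reaction energy the median shift is 7.0 kcal/mol, two times the difference's 0.2 kcal/mol or more; agreement between the two settings is counted; the accuracy of either level is a separate matter.

Held against that rule, this pair's difference changes by 0.1 kcal/mol, within the rule's 0.6 kcal/mol; the call is too close at M06-2X/def2-TZVP; at ωB97M-V/def2-TZVP the lower reaction energy belongs to the formyl member.

How often such an estimate holds was counted on some computed cases of the class; for further cases it may hold less often.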